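`c1ccc([C:1]#[N+:4][CH2-:6])cc1.[CH2:9]=[CH2:2]`

Two bonds have to be made, C1-C9 and C6-C2, in the reaction `c1ccc([C:1]#[N+:4][CH2-:6])cc1.[CH2:9]=[CH2:2]>>c1ccc([C:1]2=[N:4][CH2:6][CH2:2][CH2:9]2)cc1`. C9-C2 drops to a single bond. As drawn, from left to right, this step is a 1,3-dipolar cycloaddition of a nitrile ylide to an alkene. The drawing marks no bond as broken. Each new bond joins a carbon of the one partner to a carbon of the other.

One partner, `[CH2-:6][N+:4]#[C:1]c1ccccc1`, carries a phenyl group on C1. C1 is triply bonded to N4, which bears a formal positive charge, and N4 is singly bonded to C6, a methylene end with a formal negative charge. The other partner, `[CH2:9]=[CH2:2]`, is the alkene, with C9 and C2 joined by a double bond. C1 and C6 are the two ends of the chain C1, N4, C6. C1 is to bond to C9, and C6 to C2.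

In the product `c1ccc([C:1]2=[N:4][CH2:6][CH2:2][CH2:9]2)cc1` a five-membered ring carries the phenyl group. The atoms of that ring are C1, N4, C6, C2 and C9. N4 is doubly bonded to C1 there and stays singly bonded to C6. C9 ends up bonded to C1 and C2, and C2 to C9 and C6. The phenyl group stays on C1 on both sides of the drawing.

For the energies that come, barriers are counted from the complex of the two partners; unless something else is named they are given in electronic energy, in the gas phase, at B3LYP-D3(BJ)/def2-SVP. For the bonds, by bond order is meant the Wiberg bond order in the IAO basis.

The pairs to watch are C1 with C9 and C6 with C2: 2% into the stretch of the path in which the bonds change, the electronic energy at B3LYP-D3(BJ)/def2-SVP in the gas phase stands at 2.2 kcal/mol above the complex of the two partners; C1-C9 is 2.73 Å long (bond order 0.08), C6-C2 is 2.95 Å long (0.07).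

Where along this stretch does the transition state lie? The transition state lies at 35% of the stretch of the path in which the bonds change. How high is it? The calculation gives a barrier of 4.8 kcal/mol in electronic energy above the complex of the two partners at B3LYP-D3(BJ)/def2-SVP in the gas phase. Beside that stands a barrier of 6.7 kcal/mol in electronic energy above the complex of the two partners at ωB97M-V/def2-TZVP//B3LYP-D3(BJ)/def2-SVP in the gas phase. How far have the bond changes come at the transition state? Judged by how far the bond changes have come at the transition state, 22% on average (under 40% early, over 60% late), the transition state is early; the per cent of the stretch says where it lies on the way, which is another measure. Along the path the bonds change in one stage.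

Then the pairs to look at are again C1 with C9 and C6 with C2: 73% into the stretch of the path in which the bonds change, the electronic energy at B3LYP-D3(BJ)/def2-SVP in the gas phase stands at 19.4 kcal/mol below the complex of the two partners; C1-C9 is 2.05 Å long (bond order 0.74), C6-C2 is 1.95 Å long (0.79). The point at 73% of that stretch is not the path's end: its energy stands 52.0 kcal/mol above the minimum at the product end of the path. The computed step has a reaction energy in electronic energy between the minima at the two ends of the path at B3LYP-D3(BJ)/def2-SVP in the gas phase that comes to -71.4 kcal/mol.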